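Start with the groups on the reacting atoms in this step: `CS(=O)(=O)[N:1]=[N+:7]=[N-:3].Fc1ccc([C:5]#[CH:9])cc1>>CS(=O)(=O)[n:1]1[n:7][n:3][c:5](-c2ccc(F)cc2)[cH:9]1`. What do you see there? N1 carries the sulfonyl group, N7 is the middle nitrogen of the azide, and N3 is its free end. On the alkyne, C5 bears the fluorophenyl ring and C9 bears a hydrogen. Two bonds must form, N1-C9 and N3-C5. The product on the right has a five-membered ring of three nitrogens and two carbons.

As drawn, from left to right, this step is a 1,3-dipolar cycloaddition of an azide to an alkyne.

From these structures alone, what would you guess? The forecaster reasoned that the sulfonyl group would narrow the frontier-orbital gap relative to an alkyl azide. It expected the conjugated aryl alkyne to help as well. The forecaster expected a barrier somewhat lower than for a simple alkyl azide with an alkyl alkyne. And the energy of the whole step? The forecaster expected weak pi bonding to be traded for strong sigma bonds in the new triazole ring, and it thought the sulfonyl group and the aryl ring should alter this very little.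

Now you need a convention for the numbers. Energies are given in electronic energy at ωB97M-V/def2-TZVP//B3LYP-D3(BJ)/def2-SVP in the gas phase, unless something else is named, and a barrier is counted from the separated molecules.

So how high is the barrier? The calculation gives a barrier of 21.0 kcal/mol in electronic energy above the separated molecules at ωB97M-V/def2-TZVP//B3LYP-D3(BJ)/def2-SVP in the gas phase. The blind forecast of 19.0 kcal/mol for the barrier in electronic energy above the separated molecules at ωB97M-V/def2-TZVP//B3LYP-D3(BJ)/def2-SVP in the gas phase was 2.0 kcal/mol too low, which counts as a hit.

But where does the count begin? You can also start from the complex of the two partners, and then the same saddle point stands at a barrier of 25.2 kcal/mol in electronic energy above the complex of the two partners at ωB97M-V/def2-TZVP//B3LYP-D3(BJ)/def2-SVP in the gas phase. How far apart do the two starting points lie? Counted from the complex of the two partners the barrier in electronic energy at B3LYP-D3(BJ)/def2-SVP in the gas phase is 7.3 kcal/mol higher than counted from the separated molecules. The depth of the complex is no sharp number here: in a double-zeta basis close partners borrow each other's basis functions, and that lowers both the complex and the transition state by a few kcal/mol against the separated molecules.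

Now go back to the separated molecules as your zero. What happens when you keep the structures and change the method? Keeping the structures of the saddle point and of the minima on both sides as B3LYP-D3(BJ)/def2-SVP gave them, the barrier in electronic energy above the separated molecules in the gas phase is 14.9 kcal/mol at B3LYP-D3(BJ)/def2-SVP, 20.0 kcal/mol at B3LYP/6-31G(d), 20.4 kcal/mol at ωB97X-D/6-311+G(d,p) and 21.0 kcal/mol at ωB97M-V/def2-TZVP. Take the first of these as your reference. Set against B3LYP-D3(BJ)/def2-SVP, B3LYP/6-31G(d)//B3LYP-D3(BJ)/def2-SVP raises the barrier, counted from the separated molecules, by 5.1 kcal/mol, both in electronic energy in the gas phase. In the same way, set against B3LYP-D3(BJ)/def2-SVP, ωB97X-D/6-311+G(d,p)//B3LYP-D3(BJ)/def2-SVP raises the barrier, counted from the separated molecules, by 5.5 kcal/mol, both in electronic energy in the gas phase.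

Where does the step lead? The path ends with a reaction energy in electronic energy between the minima at the two ends of the path at ωB97M-V/def2-TZVP//B3LYP-D3(BJ)/def2-SVP in the gas phase that comes to -62.3 kcal/mol. The path also carries a reaction energy in electronic energy between the minima at the two ends of the path at B3LYP-D3(BJ)/def2-SVP in the gas phase that comes to -61.1 kcal/mol. The overall count brings a reaction energy in electronic energy between the separate, relaxed molecules of the two sides at ωB97M-V/def2-TZVP//B3LYP-D3(BJ)/def2-SVP in the gas phase that comes to -66.5 kcal/mol. The blind forecast of -55.0 kcal/mol for the reaction energy in electronic energy between the separate, relaxed molecules of the two sides at ωB97M-V/def2-TZVP//B3LYP-D3(BJ)/def2-SVP in the gas phase was 11.5 kcal/mol too high.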